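Look at the reactant, `[CH3:6][CH2:2][O:11][C:10](=O)[N+:1](=[O:7])[O-:3]`, before anything moves. A nitro group sits on the carbonyl carbon C10 through nitrogen N1. The ester oxygen O11 links C10 to an ethyl group, with the methylene C2 bound to O11 and the methyl carbon C6 one atom further out. H6 is one of the hydrogens on C6, and O7 is a nitro oxygen.

What has to happen to reach `[CH2:6]=[CH2:2]`, `O=[C:10]=[O:11]` and `[O:3]=[N:1][OH:7]`? One bond forms, O7-H6. Three bonds break: N1-C10, C2-O11 and C6-H6. C2-C6 rises to a double bond, C10-O11 rises to a double bond, N1-O3 rises to a double bond, and N1-O7 drops to a single bond. Seven of the named atoms form a ring at the transition state, and O3 lies outside it.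

What would you guess from the drawing alone? The forecaster reasoned that a bond joining a nitro nitrogen to a carbonyl carbon should be weak and long. It reasoned that this bond would stretch readily and would be the more advanced of the two heavy-atom cleavages. The link from the ethyl group to the ester oxygen was expected to need help from the developing double bond of the alkene, so it should trail. The forecaster argued that the weak bond and the stable small fragments should make the climb easier than in a plain ester elimination.

Now the geometry. The optimised saddle point shows 1.41 Å for O7-H6 and 1.81 Å for N1-C10 and 2.10 Å for C2-O11 and 1.26 Å for C6-H6 at the transition state. For scale, the reactant minimum has N1-C10 measuring 1.56 Å at the reactant end of the path and C2-O11 measuring 1.45 Å. On the nitrogen-carbon distance, the blind forecast of 2.15 Å for N1-C10 at the transition state came out 0.34 Å too long. The forecast of 1.95 Å for C2-O11 came out 0.15 Å too short, which counts as a hit.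

How far has each bond come? A word on definitions: charges are IAO charges and bond orders are Wiberg bond orders in the IAO basis, at B3LYP-D3(BJ)/def2-SVP. By that count, N1-C10 stands at 40% of its change in bond order at the transition state, while C2-O11 stands at 73% of its change in bond order. Now the hydrogen: C6-H6 stands at 46% of its change in bond order, and O7-H6 stands at 38% of its change in bond order. As for the two heavy-atom bonds, the blind forecast that N1-C10 would be further along than C2-O11 at the transition state does not hold: C2-O11 is further along than N1-C10 at the transition state. Where does the negative charge go as the ethyl group leaves? The ester oxygen carries a charge of -0.30 e on O11 at the reactant end of the path and a charge of -0.47 e on O11 at the transition state. Overall, the path runs in one stage, and the saddle point is central.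

Only now the energies, and you need the convention: what follows is electronic energy at ωB97M-V/def2-TZVP on geometries from B3LYP-D3(BJ)/def2-SVP in the gas phase wherever nothing else is named, with each barrier counted from the minimum at the reactant end of the path. The calculation finds a barrier of 49.2 kcal/mol in electronic energy above the minimum at the reactant end of the path at ωB97M-V/def2-TZVP//B3LYP-D3(BJ)/def2-SVP in the gas phase. The step ends with a reaction energy of -9.4 kcal/mol in electronic energy between the minima at the two ends of the path at ωB97M-V/def2-TZVP//B3LYP-D3(BJ)/def2-SVP in the gas phase. Regarding the height of the climb, the blind forecast of 36.0 kcal/mol for the barrier in electronic energy above the minimum at the reactant end of the path at ωB97M-V/def2-TZVP//B3LYP-D3(BJ)/def2-SVP in the gas phase came out 13.2 kcal/mol too low.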